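A first look at this case has only the drawing to go on: `CC(=O)N(C)[CH2:4][CH2:1][Se@@:5](C)=[O:2]>>CC(=O)N(C)[CH:4]=[CH2:1].C[Se:5][OH:2]`. As drawn, from left to right, this step is a selenoxide syn elimination. The forecaster pictured O2 reaching across to H4 in the same motion that takes Se5 off C1. The drawing supplies the parts of that motion. In the reactant, Se5 carries a methyl group and O2, and it is joined to the methylene carbon C1. C1 is joined to C4, and C4 bears H4 and the amide nitrogen, which has a methyl group and an acetyl group of its own. On the right of the arrow, the former H4 sits on O2, Se5-O2 drops to a single bond and C4-C1 rises to a double bond. One bond forms, H4-O2, and two break, H4-C4 and C1-Se5.

The forecaster reasoned that the amide nitrogen on C4 would feed electron density into the forming double bond. It reasoned that the step should therefore run downhill and that the barrier should sit below that of a plain selenoxide without such a nitrogen. The forecaster argued that the carbon-selenium bond should be long and weak, and that the oxygen should be strongly basic and well placed. The forecaster expected this elimination to be facile in the gas phase. For the saddle point, C1-Se5 was expected to be stretched but not yet broken. The forecaster thought H4 should stand between C4 and O2, somewhat closer to the carbon it leaves. It reasoned that the nitrogen lone pair should make H4 less acidic, so that the proton transfer would not be especially advanced when selenium leaves. The forecaster thought the downhill character should pull the transition state somewhat toward the reactant side. The forecaster concluded that partly advanced breaking and forming on a downhill step should give a central saddle point.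

Now the computed path. The path has a single stage. The calculation locates a saddle point with a single imaginary frequency of 1347i cm-1. H4-O2 makes up 49% of the stretching of the three forming and breaking bonds in the imaginary mode, H4-C4 makes up 51% of the stretching of the three forming and breaking bonds in the imaginary mode, and C1-Se5 makes up 0% of the stretching of the three forming and breaking bonds in the imaginary mode. The four atoms of the motion span an angle H4-C4-C1-Se5 of 12° at the transition state.

Where does H4 stand on the side of the carbon it leaves? The optimised structures have H4-C4 at 1.11 Å at the reactant end of the path and H4-C4 at 1.38 Å at the transition state. The forecast of 1.35 Å for H4-C4 is 0.03 Å shorter than the calculated value and counts as a hit. What of the bond to selenium? Here the path runs through C1-Se5 at 2.02 Å at the reactant end of the path and C1-Se5 at 2.37 Å at the transition state. The forecast of 2.35 Å for C1-Se5 is 0.02 Å shorter than the calculated value and counts as a hit. On the receiving side of the transfer, the saddle point has H4-O2 at 1.24 Å, and the path ends with H4-O2 at 0.99 Å at the product end of the path. The guess that H4 would stand closer to C4 than to O2 at the saddle point does not hold.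

The electronic side of the same motion comes next. Charges are IAO charges and bond orders are Wiberg bond orders in the IAO basis, at B3LYP-D3(BJ)/def2-SVP. On selenium the path starts with a charge of 1.13 e on Se5 at the reactant end of the path and the saddle point carries a charge of 0.81 e on Se5 at the transition state. On the oxygen bound to it, the corresponding entries are a charge of -0.88 e on O2 at the reactant end of the path and a charge of -0.71 e on O2 at the transition state. The three bonds that are drawn as changing appear at the saddle point as H4-O2 with a bond order of 0.45, H4-C4 with a bond order of 0.44 and C1-Se5 with a bond order of 0.53. The carbon-carbon link between them carries C4-C1 with a bond order of 1.30.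

How far have these bonds come at the saddle point? H4-O2 stands at 56% of its change in bond order; H4-C4 stands at 51% of its change in bond order; C1-Se5 stands at 37% of its change in bond order. At the transition state, C1-Se5 is less advanced than H4-O2. On average the three forming and breaking bonds stand at 48% of their change in bond order at the transition state, with a synchronicity of 0.88 at the transition state. The blind forecast that the transition state would be central holds: the saddle point is central.

That leaves the energy of the step, and how high its saddle point stands. Unless something else is named, an energy here is an electronic energy at ωB97M-V/def2-TZVP on geometries from B3LYP-D3(BJ)/def2-SVP in the gas phase, and a barrier is counted from the reactant at its lowest located minimum. For the step as a whole the calculation reports a reaction energy of -4.8 kcal/mol in electronic energy between the separate, relaxed molecules of the two sides at ωB97M-V/def2-TZVP//B3LYP-D3(BJ)/def2-SVP in the gas phase. On the geometries optimised at B3LYP-D3(BJ)/def2-SVP, the saddle point's and those of the minima on both sides, the barrier in electronic energy above the reactant at its lowest located minimum in the gas phase comes to 18.0 kcal/mol at B3LYP-D3(BJ)/def2-SVP, 21.2 kcal/mol at B3LYP-D3(BJ)/6-31G(d), 23.7 kcal/mol at M06-2X/def2-TZVP, 26.1 kcal/mol at ωB97X-D/def2-TZVP and 24.9 kcal/mol at ωB97M-V/def2-TZVP. The blind forecast of 22.0 kcal/mol for the barrier in electronic energy above the reactant at its lowest located minimum at ωB97M-V/def2-TZVP//B3LYP-D3(BJ)/def2-SVP in the gas phase lies 2.9 kcal/mol under the calculated value.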